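Both paths start from the same two molecules, the azomethine ylide `C/[N+:6]([CH2-:7])=[CH:9]/C` and the alkyne `CC(=O)OC[C:4]#[C:3]C`. As drawn, the ylide has its positive charge on N6 and its negative charge on C7, with a double bond from N6 to C9. Its two carbon ends are different: C7 is a methylene end, and C9 carries a methyl group and a hydrogen. N6 carries a methyl group of its own. The alkyne has two different ends too: C3 carries a methyl group, and C4 carries the methylene that leads to the acetate ester.

Whichever way the molecules meet, the drawing changes in the same general manner. Two new carbon-carbon bonds form, one from C7 and one from C9, each to a carbon of the triple bond, and the reacting atoms N6, C7, C9, C3 and C4 make a ring of five atoms. In each product C9-N6 drops to a single bond, and the link between C3 and C4 is drawn as a double bond inside the ring. The formal charges are gone, and C9 has become a stereocentre. No bond of the acetate ester changes in either drawing.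

The fork is a matter of which end meets which. On path 2, drawn as `C/[N+:6]([CH2-:7])=[CH:9]/C.CC(=O)OC[C:4]#[C:3]C>>CC(=O)OC[C:4]1=[C:3](C)[CH2:7][N:6](C)[C@@H:9]1C`, C9-C4 forms and C7-C3 forms, giving `CC(=O)OC[C:4]1=[C:3](C)[CH2:7][N:6](C)[C@@H:9]1C`. Walking round that ring from N6, one meets C7, then C3, then C4, then C9, and the carbon with the acetate side chain is bonded to C9. On path 1, drawn as `C/[N+:6]([CH2-:7])=[CH:9]/C.CC(=O)OC[C:4]#[C:3]C>>CC(=O)OC[C:4]1=[C:3](C)[C@H:9](C)[N:6](C)[CH2:7]1`, C9-C3 forms and C7-C4 forms, giving `CC(=O)OC[C:4]1=[C:3](C)[C@H:9](C)[N:6](C)[CH2:7]1`. Round this ring from N6 one meets C7, then C4, then C3, then C9, and the two carbons with methyl groups, C3 and C9, are neighbours. The two products have the same atoms and are different compounds, and anyone wanting one of them needs to know what separates the routes. How long are the two new bonds at each transition state? How high is each barrier? Does the calculation separate the two paths?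

Take path 2 to its saddle point: C9-C4 at the transition state of path 2, 2.49 Å, is longer than C7-C3, 2.45 Å. Path 1 has its own pair of distances: C9-C3 at the transition state of path 1, 2.44 Å, is shorter than C7-C4, 2.51 Å.

Now the energies. The level is ωB97M-V/def2-TZVP//B3LYP-D3(BJ)/def2-SVP in the gas phase, the energies are given in electronic energy and a barrier is counted from the separated molecules, unless something else is named. Setting the two paths side by side, the barrier in electronic energy above the separated molecules at ωB97M-V/def2-TZVP//B3LYP-D3(BJ)/def2-SVP in the gas phase on path 1, 0.7 kcal/mol, and that on path 2, 0.7 kcal/mol, are about the same. As a single gap, the barrier in electronic energy above the separated molecules at ωB97M-V/def2-TZVP//B3LYP-D3(BJ)/def2-SVP in the gas phase of path 2 and that of path 1 lie 0.0 kcal/mol apart, which counts as about the same. On the choice between the two products, path 2 and path 1 lie too close to name a winner. Next come the products themselves, measured against the starting molecules. The reaction energy in electronic energy between the separate, relaxed molecules of the two sides at ωB97M-V/def2-TZVP//B3LYP-D3(BJ)/def2-SVP in the gas phase on path 1, -86.8 kcal/mol, and that on path 2, -86.7 kcal/mol, are about the same.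

Back to the two saddle points, and to how far the bonds have travelled there. For this comparison, the bond orders are of Wiberg's kind, in the IAO basis, at B3LYP-D3(BJ)/def2-SVP. The two paths are about the same in the mean share of their change in bond order that the two forming bonds have made and the synchronicity, all at the transition state. What differs is the pairing of the carbons set out above. Where do the saddle points stand on the road from the starting molecules to the ring? The transition state is early in both paths. Within each path, how do the two new bonds compare in progress? C7-C3 and C9-C4 are about equally far along at the transition state of path 2, and C9-C3 and C7-C4 are about equally far along at the transition state of path 1.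

One last look at the barriers, with the method used for the geometries: the barrier in electronic energy above the separated molecules at B3LYP-D3(BJ)/def2-SVP in the gas phase on path 1, -2.2 kcal/mol, and that on path 2, -2.4 kcal/mol, are about the same.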